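In `NC(=O)[c:9]1nc[cH:2][n:8][n:7]1.Fc1cccc(C[C:1]#[CH:4])c1>>NC(=O)[c:9]1nc[cH:2][c:1](Cc2cccc(F)c2)[cH:4]1.[N:8]#[N:7]`, the amide group sits directly on C9, a ring carbon bonded to N7, whereas C2 carries a hydrogen and is bonded to N8. C9 and C2 stand opposite each other in the six-membered ring, linked on one side through N7 and N8. On the alkyne, C1 bears a methylene group that leads to a fluorophenyl ring, and C4 bears a hydrogen. Partner A is `NC(=O)[c:9]1nc[cH:2][n:8][n:7]1`, which bears C2, N7, N8 and C9, and partner B is `[CH:4]#[C:1]Cc1cccc(F)c1`, which bears C1 and C4. The step drawn here, read from left to right, is a Diels-Alder reaction of a triazine or pyridazine with an alkyne in which dinitrogen leaves in the same kinetic step. From the saddle point the path followed at this level leads down to the aromatic ring and dinitrogen and passes the bicyclic adduct's geometry without stopping at a minimum.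

The drawing fixes the bookkeeping: C9-C4 and C2-C1 form, C9-N7 and N8-C2 break, and N7 and N8 leave as dinitrogen. The new six-membered ring holds one nitrogen atom and keeps the amide group on C9. For the questions that now open, by bond order is meant the Wiberg bond order in the IAO basis, by charge the IAO charge, at B3LYP-D3(BJ)/def2-SVP. Which partner gives electrons to the other? With the amide group at one end of the new pair of bonds and the methylene group at the other, do the two bonds form in step, or does one of them lead? Where do the two breaking bonds stand meanwhile?

The frontier orbitals address the first question: the gap from the HOMO of partner A to the LUMO of partner B at B3LYP-D3(BJ)/def2-SVP, 6.2 eV, is larger than the gap from the HOMO of partner B to the LUMO of partner A at B3LYP-D3(BJ)/def2-SVP, 4.2 eV. On the flow of charge, partner A has taken up 0.10 e of charge at the transition state, and partner B has given up 0.10 e of charge at the transition state.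

The saddle point has a single imaginary frequency of 495i cm-1, and its geometry shows 2.12 Å for C9-C4 and 2.21 Å for C2-C1 and 1.39 Å for C9-N7 and 1.38 Å for N8-C2 at the transition state. The breaking bonds start from C9-N7 measuring 1.33 Å at the reactant end of the path and N8-C2 measuring 1.33 Å, and the new bonds end with C9-C4 measuring 1.40 Å at the product end of the path and C2-C1 measuring 1.40 Å. In terms of bond order, the bond order of C9-C4 at the transition state, 0.36, and that of C2-C1, 0.32, are about the same. For the new pair, C9-C4 has covered 26% of the way to its product bond order at the transition state, and C2-C1 has covered 23% of the way to its product bond order. For the breaking pair, C9-N7 has covered 16% of the way to its product bond order, and N8-C2 has covered 15% of the way to its product bond order. Over all four, the four forming and breaking bonds have made 20% of their change in bond order on average; this is an early transition state.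

The sequence comes next. Within the new pair, along the path C9-C4 and C2-C1 change together, and C9-C4 and C2-C1 are about equally far along at the transition state. For the breaking pair, along the path C9-N7 lags behind C9-C4, and along the path C9-C4 changes before N8-C2. The imaginary mode carries the same contrast: C9-C4 makes up 50% of the stretching of the four forming and breaking bonds in the imaginary mode, and C2-C1 makes up 47% of the stretching of the four forming and breaking bonds in the imaginary mode. The path runs in two stages through a single transition state, with no minimum between them.

How high is the pass, and where does the step end? Unless something else is named, barriers are counted from the complex of the two partners and given in electronic energy, in the gas phase, at ωB97X-D/def2-SVP//B3LYP-D3(BJ)/def2-SVP. The climb to the saddle point comes out as a barrier of 29.6 kcal/mol at ωB97X-D/def2-SVP//B3LYP-D3(BJ)/def2-SVP in the gas phase, in electronic energy, above the complex of the two partners. The whole step closes with a -100.2 kcal/mol reaction energy at ωB97X-D/def2-SVP//B3LYP-D3(BJ)/def2-SVP in the gas phase, in electronic energy, between the minima at the two ends of the path.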